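`[Rh+2:2]<-1<-2<-3<-4(<-[n:6]5c6c(cnn6c(NCc6c[n+](ccc6)[O-])cc5-c5[cH:3]cccc5C)Br)(<-[c]5([c-]1(C)[c]2([c]4(C)[c]35C)C)C)[O:1]C(C(C)(C)C)=[O:5]`

Much of this complex passes through the step untouched: N6 stays on Rh2, the bromine stays on the five-membered ring of the fused heterocycle, and the pyridine oxide arm stays on its aminomethyl link. The step is drawn here: `[Rh+2:2]<-1<-2<-3<-4(<-[n:6]5c6c(cnn6c(NCc6c[n+](ccc6)[O-])cc5-c5[cH:3]cccc5C)Br)(<-[c]5([c-]1(C)[c]2([c]4(C)[c]35C)C)C)[O:1]C(C(C)(C)C)=[O:5]>>[Rh+2:2]1<-2<-3<-4<-5(<-[O:1]=C(C(C)(C)C)[OH:5])(<-[c]6([c]2(C)[c-]5([c]3([c]64C)C)C)C)<-[n:6]2c3n(ncc3Br)c(NCc3c[n+](ccc3)[O-])cc2-c2[c:3]1cccc2C`. The neural network potential OrbMol v2 provided the energies and coordinates. An arrow in the drawing marks a ligand atom that lends electrons to the metal, and neighbouring carbons with arrows are held side-on as one unit. In the starting complex Rh2 carries pentamethylcyclopentadienyl and pivalate. The metal also holds N6 of the six-membered ring of the heterocycle, O1 is the pivalate atom on Rh2, and O5 is bonded only to the carboxyl carbon. C3 is an ortho carbon of the aryl ring, whose other ortho carbon bears a methyl group. The step is a carbon-hydrogen cleavage at rhodium in which a bound carboxylate takes the hydrogen. In the drawing Rh2-C3 and H3-O5 form while C3-H3 breaks. The new ring through Rh2, N6 and C3 has five members.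

The forecaster, who had the kind of step, the drawing and a short note on the start and no number, reasoned first that O5 already stood free as an internal base, with no carboxylate arm to detach, and that this spared one common cost. It judged the cationic metal electrophilic and the electron-rich pivalate a good base, and both points argued for a moderate barrier. Against this it weighed the aryl ring, twisted from the heterocycle by its ortho methyl group, which had to turn towards coplanarity to close the five-membered ring and press that methyl against a ring hydrogen of the heterocycle. The bromine added crowding beneath the ring ligand, and the forecaster added these costs to its barrier. For the saddle point it pictured the usual concerted six-membered arrangement, with Rh2-C3 well advanced and the proton roughly shared between C3 and O5. It saw the product trading a strong carboxylate-metal bond and an aryl carbon-hydrogen bond for a metal-aryl bond and a neutral acid held through its carbonyl oxygen, and with the ring strain persisting it placed the end a little uphill.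

OrbMol v2 imitates ωB97M-V/def2-TZVPD; a small network trained at that level on similar steps corrected the electronic energies. The complex holds a single positive charge, with no counterion. Gas-phase electronic energy is meant, measured from the first minimum. The calculation yields an activation barrier of 10.4 kcal/mol. The path started from one initial conformer. The barrier counts from the form with a free carboxylate arm, not from the chelate. Zero-point energy is not part of the electronic energies, while a hydrogen moves in this step. The guess for the barrier, 18.0 kcal/mol, came out 7.6 kcal/mol too high. The second minimum sits 7.8 kcal/mol below the first. The same profile gives a barrier that comes to 18.2 kcal/mol for the way back. On end minus start the forecaster said 3.0 kcal/mol, which is 10.8 kcal/mol too high.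

Rh2-C3 moves from 2.97 Å in the starting form to 2.23 Å at the top of the barrier and to 2.02 Å in the final form. The guess of 2.25 Å for Rh2-C3 at the transition state lay 0.02 Å too long. C3-H3 passes from 1.09 Å in the starting form to 1.33 Å at the top of the barrier. The guess for C3-H3 in the transition state, 1.35 Å, lay 0.02 Å too long. The atoms Rh2, O1, the carboxyl carbon, O5, H3 and C3 make up the six-membered ring of the transfer. At the top of the barrier the angle C3-H3-O5 comes to 169°. H3-O5 goes from 1.30 Å at the top of the barrier to 0.98 Å in the final form. In the final form O5 carries the former H3, and the acid stays on Rh2 through O1, now its carbonyl oxygen. At the top of the barrier Rh2-O1 measures 2.10 Å; it is 2.02 Å in the starting form and 2.17 Å in the final form. Within the new five-membered ring, the angle N6-Rh2-C3 is 75° at the top of the barrier and 77° in the final form. The angle O1-Rh2-C3 is 95° at the top of the barrier.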